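Question: for the rearrangement `[H]/N=[C:2]1\[CH:7]=[N:8]C[C:4]1=C>>[H]/N=[C:2]1/[N:8]2C[C:4](=C)[CH:7]21`, what would one forecast from the structures alone for the barrier, the changing bond lengths and the position of the transition state, and what does the calculation give?

The forecaster could see the two drawn structures, the list of bonds that change, and the level and medium of the calculation. It could see no energy, no length and no bond order. The reactant `[H]/N=[C:2]1\[CH:7]=[N:8]C[C:4]1=C` is a five-membered ring. C2 carries an exocyclic imine group, C4 carries an exocyclic methylene group, and C7 is doubly bonded to N8. In the product `[H]/N=[C:2]1\[CH:7]2[C:4](=C)C[N:8]12` a three-membered ring and a four-membered ring share the C7-N8 edge. Between the two pictures C4-C7 forms, C2-N8 forms and C2-C4 breaks. C7-N8 drops to a single bond. The four reacting atoms make up a ring of four at the saddle point.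

The forecaster reasoned that the product would pay for two small fused rings and would give up the conjugation of the reactant. It therefore expected an energetically costly step with a correspondingly high barrier. The forecaster thought that the two exocyclic double bonds would be kept and would lend only limited support to C2 and C4. The forecaster held that the lone pair on N8 would capture C2. On the position, the forecaster argued that the transition state should look like the product and should therefore be late. It expected C2-C4 to be stretched already and C2-N8 to be fairly advanced at that point.

Now the geometry of the saddle point. The calculation gives C4-C7 at 1.74 Å and C2-N8 at 2.42 Å and C2-C4 at 2.00 Å at the transition state. For what follows, bond orders are Wiberg bond orders in the IAO basis and charges are IAO charges, at B3LYP-D3(BJ)/def2-SVP on the data set's geometries. The two forming bonds can be set side by side: the bond order of C2-N8 at the transition state, 0.27, is smaller than that of C4-C7, 0.59. The breaking bond shows a C2-C4 bond order of 0.35 at the transition state, and the edge shared by the two new rings shows a C7-N8 bond order of 1.25. On how far each forming bond has come: C4-C7 has made 56% of its change in bond order, and C2-N8 has made 21% of its change in bond order. For the breaking bond, C2-C4 has made 67% of its change in bond order. Over the whole set, the three forming and breaking bonds have made 48% of their change in bond order on average. The calculation also gives a synchronicity of 0.72 at the transition state.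

Next the energies, and the convention for them: barriers are counted from the reactant as the data set optimised it on its own; unless something else is named they are given in electronic energy, in the gas phase, at B3LYP-D3/TZVP. The energies are the RGD1 data set's own, at B3LYP-D3/TZVP; the set assigned the saddle point to this reaction with a trained classifier and reports no path followed from it at a DFT level; bond orders and charges are ours, at B3LYP-D3(BJ)/def2-SVP on the data set's geometries. For the forward direction the calculation gives a barrier of 108.7 kcal/mol in electronic energy at B3LYP-D3/TZVP in the gas phase (above the reactant as the data set optimised it on its own). Between the two sides it gives a reaction energy of 52.1 kcal/mol in electronic energy at B3LYP-D3/TZVP in the gas phase (between the molecules of the two sides, each as the data set optimised it on its own). For the way back it gives a reverse barrier of 56.6 kcal/mol in electronic energy at B3LYP-D3/TZVP in the gas phase (above the product as the data set optimised it on its own).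

The verdicts follow, item by item. On the height of the barrier: the blind forecast of 58.0 kcal/mol for the barrier in electronic energy at B3LYP-D3/TZVP in the gas phase (above the reactant as the data set optimised it on its own) came out 50.7 kcal/mol too low. On the position of the saddle point: the blind forecast that the transition state would be late does not hold: this is a central transition state. On the new bond to nitrogen: the blind forecast of 1.95 Å for C2-N8 at the transition state came out 0.47 Å too short. On the bond between the two ring carbons: the forecast of 2.10 Å for C2-C4 came out 0.10 Å too long, which counts as a hit.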